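Here is the step on the board: `c1n[cH:5][n:4][n:9][cH:2]1.c1ccc(CC[C:1]#[CH:8])cc1>>c1ccc(CC[c:1]2[cH:2]cn[cH:5][cH:8]2)cc1.[N:9]#[N:4]`. You have to make two bonds, C2-C1 and C5-C8, and you have to break two, C2-N9 and N4-C5. Look at the left side: the six-membered ring `c1[cH:2][n:9][n:4][cH:5]n1` has N9 and N4 bonded to each other, and the terminal alkyne `[CH:8]#[C:1]CCc1ccccc1` brings C1 and C8. On the right you find the new six-membered ring of `c1ccc(CCc2ccncc2)cc1` and, beside it, `N#N`.

As drawn, from left to right, this step is a Diels-Alder reaction of a triazine or pyridazine with an alkyne in which dinitrogen leaves in the same kinetic step. From the saddle point the path followed at this level leads down to the aromatic ring and dinitrogen and passes the bicyclic adduct's geometry without stopping at a minimum.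

How high is this step, then, and what do you mean when you say "the barrier"? What happens to that number when you swap the kind of energy, the level or the medium?

Start with one convention: unless the sentence names something else, read every energy as electronic energy at ωB97M-V/def2-TZVP on geometries from B3LYP-D3(BJ)/def2-SVP in the gas phase and every barrier as measured from the separated molecules. On that footing the saddle point has a barrier that comes to 21.9 kcal/mol in electronic energy above the separated molecules at ωB97M-V/def2-TZVP//B3LYP-D3(BJ)/def2-SVP in the gas phase.

What about zero-point energy? You get a barrier that comes to 22.9 kcal/mol in electronic energy with zero-point energy above the separated molecules at ωB97M-V/def2-TZVP//B3LYP-D3(BJ)/def2-SVP in the gas phase. Enthalpy is next, and here you read a barrier that comes to 22.3 kcal/mol in enthalpy above the separated molecules at ωB97M-V/def2-TZVP//B3LYP-D3(BJ)/def2-SVP in the gas phase. Now free energy, with every mode harmonic: the calculation arrives at a barrier that comes to 36.3 kcal/mol in free energy (harmonic, 1 atm) above the separated molecules at ωB97M-V/def2-TZVP//B3LYP-D3(BJ)/def2-SVP in the gas phase. Treat the low modes another way and you have a barrier that comes to 37.0 kcal/mol in free energy (low modes after Grimme, 1 atm) above the separated molecules at ωB97M-V/def2-TZVP//B3LYP-D3(BJ)/def2-SVP in the gas phase.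

The standard state of a dissolved species is the reference concentration at which its free energy is quoted. Swap the standard state, and harmonic modes give a barrier that comes to 34.4 kcal/mol in free energy (harmonic, 1 M) above the separated molecules at ωB97M-V/def2-TZVP//B3LYP-D3(BJ)/def2-SVP in the gas phase. With the low modes treated as before, you have a barrier that comes to 35.1 kcal/mol in free energy (low modes after Grimme, 1 M) above the separated molecules at ωB97M-V/def2-TZVP//B3LYP-D3(BJ)/def2-SVP in the gas phase.

Now hold the structures and swap the level. Level after level on the same structures (the saddle point and the minima on both sides, from B3LYP-D3(BJ)/def2-SVP), the barrier in electronic energy above the separated molecules in the gas phase reads 17.6 kcal/mol at B3LYP-D3(BJ)/def2-SVP, 22.4 kcal/mol at M06-2X/def2-TZVP, 14.7 kcal/mol at PBE0-D3(BJ)/def2-SVP and 21.9 kcal/mol at ωB97M-V/def2-TZVP. How far does each sit from the geometry's own level? With B3LYP-D3(BJ)/def2-SVP as the reference, M06-2X/def2-TZVP//B3LYP-D3(BJ)/def2-SVP gives a barrier, counted from the separated molecules, that is 4.8 kcal/mol higher, in electronic energy in the gas phase. For the remaining functional, with B3LYP-D3(BJ)/def2-SVP as the reference, PBE0-D3(BJ)/def2-SVP//B3LYP-D3(BJ)/def2-SVP gives a barrier, counted from the separated molecules, that is 2.9 kcal/mol lower, in electronic energy in the gas phase.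

Last comes the medium. What does a continuum solvent do? Going from the gas phase to a conductor-like polarizable continuum model of acetonitrile at B3LYP-D3(BJ)/def2-SVP, in electronic energy, raises the barrier, counted from the separated molecules, by 1.2 kcal/mol. Keep that solvent and swap the model: going from the gas phase to the SMD (solvation model based on density) continuum model of acetonitrile at B3LYP-D3(BJ)/def2-SVP, in electronic energy, raises the barrier, counted from the separated molecules, by 2.3 kcal/mol. Now the other solvent: going from the gas phase to a conductor-like polarizable continuum model of toluene at B3LYP-D3(BJ)/def2-SVP, in electronic energy, moves the barrier, counted from the separated molecules, by 0.8 kcal/mol: the two values count as about the same. Swap the model once more: going from the gas phase to the SMD (solvation model based on density) continuum model of toluene at B3LYP-D3(BJ)/def2-SVP, in electronic energy, raises the barrier, counted from the separated molecules, by 2.4 kcal/mol.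

And where does the step lead? It has a reaction energy of -95.7 kcal/mol in electronic energy between the minima at the two ends of the path at B3LYP-D3(BJ)/def2-SVP in the gas phase. It also has a reaction energy of -98.8 kcal/mol in electronic energy between the minima at the two ends of the path at ωB97M-V/def2-TZVP//B3LYP-D3(BJ)/def2-SVP in the gas phase.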